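`C/[N:1]=[C:4](\N)[C:3](C)=[C:7](C)C`

How far is the barrier of this ring closure corrected, and what margin do I keep on a further step of its kind?

The bonds change in a ring of four reacting atoms at the saddle point, N1, C4, C3 and C7, and the reaction as drawn is `C/[N:1]=[C:4](\N)[C:3](C)=[C:7](C)C>>C[N:1]1[C:7](C)(C)[C:3](C)=[C:4]1N`. In this step a carbon-nitrogen bond forms, a carbon-carbon single bond becomes a double bond, a carbon-carbon double bond becomes a single bond and a carbon-nitrogen double bond becomes a single bond; the steps of its class, steps that start from one molecule, taken from a public data set and computed anew, all share this pattern of bonds between the same elements. Membership goes by the changing bonds and by which of them share an atom, not by what else the molecule bears; the largest member has 9 non-hydrogen atoms.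

Let us read the reactant along its chain. N1 carries a methyl group and is joined by a double bond to C4. C4 carries an amino group and is joined by a single bond to C3. C3 carries a methyl group and is joined by a double bond to C7, and C7 ends the chain with two methyl groups. The new bond joins the two ends of this chain: C7-N1 forms. C3-C7 drops to a single bond, C4-N1 drops to a single bond, and C4-C3 rises to a double bond. The product is a four-membered ring of one nitrogen and three carbons. In it N1 bears three carbons: its methyl group, C4 and C7. C7 now holds four single bonds, to N1, C3 and its two methyl groups. The double bond of the ring lies between C3 and C4, with the methyl group on C3 and the amino group on C4.

The two barriers told here count from the minimum at the reactant end of the path; in this class one molecule passes through the saddle point; all at B3LYP-D3(BJ)/def2-SVP in the gas phase, the geometries and harmonic frequencies too. At absolute zero the vibrations still hold energy, the zero-point energy; its change up to the saddle point corrects the electronic barrier. A correction of -1.2 kcal/mol leads from this step's barrier of 41.4 kcal/mol in electronic energy to 40.2 kcal/mol with zero-point energy. Four in five of 212 counted steps of the class show a correction from -2.0 kcal/mol to -0.8 kcal/mol, median -1.3 kcal/mol; this step's correction lies inside that range. On a further step of the class take 1.3 kcal/mol off the electronic barrier and keep a margin of 0.7 kcal/mol: that held in at least four of five counted steps. Checked on this step itself: 40.1 kcal/mol from the rule, 40.2 kcal/mol from the calculation, a distance of 0.1 kcal/mol, inside the margin.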